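Which groups sit on the reacting atoms? In the reactant `[H]/N=[C:7](\[NH:8]O)[CH2:1]/[C:5](N)=N\[H]` the methylene carbon C1 links two amidine-type carbons. C7 carries an imino group and the nitrogen N8, which itself bears a hydroxyl group. C5 carries an imino group and an amino group.

Which bonds must change? The products are `N=[C:7]=[CH2:1]` and `[H]/N=[C:5](/N)[NH:8]O`. N8 is bonded to C7 in the reactant and to C5 in the product, so N8-C5 forms and N8-C7 breaks. C1-C5 breaks as well, and C1-C7 rises to a double bond. The four reacting atoms C1, C5, N8 and C7 form a ring of four atoms at the transition state.

What would one expect from the structures alone? The forecaster reasoned that an exchange of two sigma bonds within so small a ring should be costly. It thought the lone pair on N8 could attack C5 and that the nitrogen groups on C5 could stabilise positive charge, which should soften the cost. The forecaster argued that N8 is conjugated with C7, which should strengthen N8-C7. It reasoned that C1 could leave C5 as a carbanion stabilised by the imine on C7. The forecaster pictured a saddle point given mainly to expelling C1 from C5, with N8 expected to bridge C7 and C5. C1-C5 should then be strongly stretched, and N8-C7 was expected to be only moderately lengthened.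

The RGD1 data set reports no path followed from this saddle point at a DFT level; it assigned the saddle point to this reaction with a trained classifier. The saddle point and the energies are the set's: electronic energies at B3LYP-D3/TZVP in the gas phase, each side as the set optimised it, each molecule on its own. Ours, at B3LYP-D3(BJ)/def2-SVP on the set's geometries, are the bond orders (Wiberg, IAO basis) and the IAO charges.

How long are the three forming and breaking bonds? The optimised saddle point shows 1.60 Å for N8-C5 and 2.26 Å for C1-C5 and 1.57 Å for N8-C7 at the transition state. For the carbon-carbon bond, the forecast of 2.20 Å for C1-C5 came out 0.06 Å too short, which counts as a hit. The forecast of 1.60 Å for N8-C7 came out 0.03 Å too long, which counts as a hit.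

How far has each bond come? By bond order, N8-C5 has made 68% of its change in bond order, and C1-C5 has made 68% of its change in bond order. For the third bond, N8-C7 has made 27% of its change in bond order. Comparing the two breaking bonds: the blind forecast that C1-C5 would be further along than N8-C7 at the transition state holds: at the transition state, C1-C5 is further along than N8-C7. The bond order of N8-C7 at the transition state, 0.77, is larger than that of C1-C5, 0.32.

Where does the saddle point stand between the two sides? In the calculation the saddle point is central, and on average the three forming and breaking bonds stand at 54% of their change in bond order at the transition state.

How high is the barrier? The calculation finds a barrier of 78.0 kcal/mol above the reactant. As to its height, the blind forecast of 70.0 kcal/mol for the barrier came out 8.0 kcal/mol too low.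

How do the two sides compare? The step has a 32.4 kcal/mol reaction energy. The way back has a 45.6 kcal/mol reverse barrier above the separate products.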